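How close can someone get to the barrier and the transition state lengths of this step from the drawn structures alone?

Let us begin with what the forecaster could see: the structures, the bonds that change, the level, the medium and what was asked. It could see no number from the calculation. The step as drawn is `n1cnc2c(ncn2[C@@H]2CCCCO2)c1NCc1[c:4]([O-:7])c(ccc1)OC.[CH3:1][Br:3]>>c1(cccc(OC)[c:4]1[O:7][CH3:1])CNc1ncnc2c1ncn2[C@H]1OCCCC1.[Br-:3]`. The step is a substitution of halide by an aryloxide. In the drawing, O7 carries the negative charge and sits on the ring carbon C4. The two ring neighbours of C4 bear a methoxy group and a side chain with an amine nitrogen. C1 is the methyl carbon bonded to Br3. O7-C1 forms and C1-Br3 breaks.

Here is how the forecaster argued. The forecaster reasoned that C1 would be easy to reach because it carried only hydrogens. It reasoned that bromide would be a good leaving group. The forecaster argued that the ring would spread the charge of O7 and make it a weaker attacker than a bare alkoxide. The forecaster assumed that the amine hydrogen of the side chain would reach back to O7. The forecaster concluded that these effects would stabilise the reactants more than the transition state, and that the climb would exceed that of a bare alkoxide. The forecaster reasoned that the step would release energy, so the transition state should lie somewhat towards the reactant side of centre. It expected C1-Br3 to be stretched and O7-C1 to be clearly longer than in the product.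

Now to the calculation. The energies and structures come from a neural network potential named OrbMol v2. The scale is gas-phase free energy (low modes after Grimme, 298 K, 1 atm), from the partners' complex, unless said otherwise. For this step the computation yields a 14.5 kcal/mol barrier. The blind forecast of 14.0 kcal/mol for the barrier was 0.5 kcal/mol too low. A single starting conformer lies behind the barrier.

Next comes the geometry of the saddle point, where the three reacting atoms stand with O7-C1-Br3 at 178° in the transition structure. Charges and Wiberg bond orders were computed with GFN2-xTB. On the oxygen side, the transition state has an O7-C1 bond order of 0.34 at the saddle point and a C4-O7 bond order of 1.28. In the product, O7 and C1 are bonded with O7-C1 measuring 1.44 Å at the product end, and the saddle point has O7-C1 at 2.02 Å at the saddle point. The forecast of 2.05 Å for O7-C1 proved 0.03 Å too long.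

On the bromine side, the optimised structure of the transition state has a C1-Br3 bond order of 0.55. The reactant shows C1-Br3 at 1.97 Å at the path's start, and the saddle point has C1-Br3 of length 2.38 Å in the transition structure. The forecast of 2.32 Å for C1-Br3 turned out 0.06 Å too short. The potential mimics ωB97M-V with def2-TZVPD.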